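The question is which bonds are new and which are gone in the step `COC[C@H:9](C)[CH2:2][O:7][C:1](SC)=[S:6]>>COC[C:9](C)=[CH2:2].CS[C:1](=[O:7])[SH:6]`, and what margin a further step of its class calls for. In the reactant `COC[C@H:9](C)[CH2:2][O:7][C:1](=[S:6])SC`, C9 carries H9, a methyl group, a methoxymethyl group and the methylene carbon C2; C2 is bonded to O7, and O7 to the thiocarbonyl carbon C1, which bears the doubly bonded sulfur S6 and a methylthio group. As drawn, from left to right, this step is a Chugaev elimination. Two molecules stand on the product side. One, `[CH2:2]=[C:9](C)COC`, is an alkene: its terminal methylene carbon C2 is doubly bonded to C9, which bears the methyl and methoxymethyl groups. The other, `CS[C:1](=[O:7])[SH:6]`, has C1 bonded to the carbonyl oxygen O7, to the methylthio group and to S6, and S6 bears the former H9. The new bond is H9-S6, as H9 passes from C9 to S6. H9-C9 breaks, and C2-O7 breaks, which parts the two product molecules. C9-C2 rises to a double bond, O7-C1 rises to a double bond, and C1-S6 drops to a single bond. C9 is a stereocentre in the reactant and an alkene carbon in the product. At the transition state, the reacting atoms H9, C9, C2, O7, C1 and S6 form a ring of six atoms. Both levels are run on one set of geometries, from B3LYP-D3(BJ)/def2-SVP; a reaction energy is the difference between the separate, relaxed molecules of the two sides; all energies are electronic energies in the gas phase. From B3LYP-D3(BJ)/def2-SVP to B3LYP-D3(BJ)/def2-TZVP this step's reaction energy goes from 14.2 kcal/mol to 8.3 kcal/mol; the shift is -5.9 kcal/mol. In this class, with 148 steps counted, the shift has its median at -5.9 kcal/mol; -7.3 kcal/mol to -5.0 kcal/mol holds eight of ten; this step is among those counted and lies inside that span. For a further step of this class, the estimate of the reaction energy at B3LYP-D3(BJ)/def2-TZVP is the value at B3LYP-D3(BJ)/def2-SVP less 5.9 kcal/mol; the margin is 1.4 kcal/mol, that span's farthest reach from its median; it is the shift's spread that the margin measures: how near either level comes to the true value is another matter. Worked on this step, 14.2 kcal/mol less 5.9 kcal/mol makes 8.3 kcal/mol: the value at B3LYP-D3(BJ)/def2-TZVP, to the tenth.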